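`O=[C:7]1[CH2:2][C@@:3](c2cccc(Cl)c2)(C(F)(F)F)[O:6]1`

Let us begin with what stands on the board. C3 is a quaternary ring carbon: it carries a chlorophenyl ring, with its chlorine meta to the point of attachment, and a trifluoromethyl group. It is also bonded to the ring oxygen O6 and to the methylene carbon C2. Next door, C2 carries only its two hydrogens and is bonded to the carbonyl carbon C7. C7 holds the exocyclic carbonyl oxygen and is bonded to O6. The ring of the reactant has four atoms. Both substituent groups sit on the same carbon, and that carbon is the one bonded to the ring oxygen.

Written out with the reacting atoms labelled, the step is `O=[C:7]1[CH2:2][C@@:3](c2cccc(Cl)c2)(C(F)(F)F)[O:6]1>>O=[C:7]=[O:6].FC(F)(F)[C:3](c1cccc(Cl)c1)=[CH2:2]`.

The step drawn here, read from left to right, is a loss of carbon dioxide from a beta-lactone ([2+2] cycloreversion to an alkene).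

Reading across the arrow, C2-C7 breaks and C3-O6 breaks. C2-C3 rises to a double bond, and O6-C7 rises to a double bond. Every bond of the ring changes in this step. C7 leaves with O6 and the carbonyl oxygen as carbon dioxide. C2 and C3 remain joined in the alkene, with the chlorophenyl ring and the trifluoromethyl group both still on C3.

The forecaster reasoned that the two breaking bonds would behave differently. It thought that the aryl ring on C3 could spread positive charge as C3-O6 lengthened. It expected the departing oxygen to hold the negative charge. The forecaster argued that the trifluoromethyl group would pull against this build-up of charge and make full ionization unattractive. It concluded that no separate charged intermediate would form, and that the whole event would pass through a single transition state in one continuous stage. C2-C7 was expected to follow once C3-O6 had already extended, so C3-O6 should lead and C2-C7 should lag. The forecaster judged the reorganization of the bonds to be demanding, and it reasoned that the trifluoromethyl group would add to the cost of polar character at C3. The forecaster pictured the leading bond stretched and the second bond still largely intact at the saddle, and it concluded that the transition state would sit roughly midway between reactant and product geometry.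

Now we walk the path from the reactant end, with the calculation in hand. Barriers are counted from the minimum at the reactant end of the path; unless something else is named they are given in electronic energy, in the gas phase, at B3LYP-D3(BJ)/def2-SVP. By bond order is meant the Wiberg bond order in the IAO basis. We carry three questions along: how the two breaking bonds stand, where the saddle point lies, and how high it is. Our eyes stay on those two ring bonds, and we note their lengths and bond orders at each mark we put on the board.

How do the two bonds stand on the way to the saddle point? 25% into the stretch of the path in which the bonds change, the electronic energy at B3LYP-D3(BJ)/def2-SVP in the gas phase stands at 25.0 kcal/mol above the minimum at the reactant end of the path; C2-C7 is 1.53 Å long (bond order 0.91), C3-O6 is 1.90 Å long (0.62).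

Next we ask where the highest point of the path sits. The transition state lies at 59% of the stretch of the path in which the bonds change. The blind forecast that the transition state would be central holds: judged by how far the bond changes have come, the transition state is central.

What does it cost to reach that saddle point? The calculation gives a 38.5 kcal/mol barrier in electronic energy above the minimum at the reactant end of the path at B3LYP-D3(BJ)/def2-SVP in the gas phase. Beside that value we write a 46.5 kcal/mol barrier in electronic energy above the minimum at the reactant end of the path at ωB97M-V/def2-TZVP//B3LYP-D3(BJ)/def2-SVP in the gas phase. The blind forecast of 33.0 kcal/mol for the barrier in electronic energy above the minimum at the reactant end of the path at B3LYP-D3(BJ)/def2-SVP in the gas phase was 5.5 kcal/mol too low.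

Do the two breaking bonds change at once, or one after the other? We follow each of them along the stretch. C3-O6 is half changed at 40% of the stretch of the path in which the bonds change, and C2-C7 is half changed at 65% of that stretch. At the saddle point itself, C3-O6 is further along than C2-C7 at the transition state. For the sequence, the blind forecast that C3-O6 would change before C2-C7 along the path holds: along the path C3-O6 changes before C2-C7. And the shape of the path: the forecast that the path would run in one stage holds: along the path the bonds change in one stage.

Now we go past the saddle point and look at the same two bonds once more. Where do they stand at our next mark? 96% into the stretch of the path in which the bonds change, the electronic energy at B3LYP-D3(BJ)/def2-SVP in the gas phase stands at 12.5 kcal/mol above the minimum at the reactant end of the path; C2-C7 is 2.18 Å long (bond order 0.10), C3-O6 is 2.41 Å long (0.02). At 96% of that stretch the path is not yet at its end: the energy there lies 27.0 kcal/mol above the minimum at the product end of the path. The step has a reaction energy in electronic energy between the minima at the two ends of the path at B3LYP-D3(BJ)/def2-SVP in the gas phase that comes to -14.5 kcal/mol.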